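Question: what happens, bond by bond, in the step drawn below, and how high is its barrier?

Partner A is `COC(=O)[c:3]1nc[cH:4][n:5][n:2]1`, which bears N2, C3, C4 and N5, and partner B is `[CH:7]#[C:8]C(C)C`, which bears C7 and C8. The ring of partner A has six atoms. The ester group sits on C3, which is bonded to N2 and to the third ring nitrogen, while C4 carries a hydrogen and is bonded to N5; N2 and N5 are bonded to each other. On partner B the isopropyl group sits on C8, and C7 is the terminal carbon, with its hydrogen.

The step as drawn is `COC(=O)[c:3]1nc[cH:4][n:5][n:2]1.CC(C)[C:8]#[CH:7]>>COC(=O)[c:3]1nc[cH:4][c:8](C(C)C)[cH:7]1.[N:5]#[N:2]`. The step drawn here, read from left to right, is a Diels-Alder reaction of a triazine or pyridazine with an alkyne in which dinitrogen leaves in the same kinetic step. From the saddle point the path followed at this level leads down to the aromatic ring and dinitrogen and passes the bicyclic adduct's geometry without stopping at a minimum.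

The drawing asks for two new bonds, C3-C7 and C4-C8, and for the loss of C3-N2 and N5-C4, which frees N2 and N5 as dinitrogen. Which pair of frontier orbitals lies closer in energy? For the two partners, the gap from the HOMO of partner A to the LUMO of partner B at B3LYP-D3(BJ)/def2-SVP, 7.7 eV, is larger than the gap from the HOMO of partner B to the LUMO of partner A at B3LYP-D3(BJ)/def2-SVP, 4.8 eV.

The bond orders are of Wiberg's kind, in the IAO basis and the charges are IAO charges, at B3LYP-D3(BJ)/def2-SVP. With the ester group on C3 and the isopropyl group on C8, do the two new bonds keep pace, and how far have the two ring bonds gone at the saddle point? The optimised saddle point has a single imaginary frequency of 470i cm-1 and 2.14 Å for C3-C7 and 2.20 Å for C4-C8 and 1.39 Å for C3-N2 and 1.38 Å for N5-C4 at the transition state. On the new bonds, C3-C7 has covered 25% of the way to its product bond order, and C4-C8 has covered 23% of the way to its product bond order. Along the path C3-C7 and C4-C8 change together. In the motion across the saddle point, C3-C7 makes up 50% of the stretching of the four forming and breaking bonds in the imaginary mode, and C4-C8 makes up 47% of the stretching of the four forming and breaking bonds in the imaginary mode. In the ring, C3-N2 has covered 16% of the way to its product bond order at the transition state, and N5-C4 has covered 15% of the way to its product bond order. Along the path C3-N2 lags behind C3-C7, and along the path N5-C4 lags behind C4-C8. The path runs in two stages through a single transition state, with no minimum between them.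

Where does the saddle point lie between the two ends? On average the four forming and breaking bonds stand at 20% of their change in bond order at the transition state, and this is an early transition state.

How high is the climb to it, and where does the step end? Energies are given in electronic energy at ωB97M-V/def2-TZVP//B3LYP-D3(BJ)/def2-SVP in the gas phase, unless something else is named, and a barrier is counted from the complex of the two partners. The calculation gives a barrier of 26.3 kcal/mol in electronic energy above the complex of the two partners at ωB97M-V/def2-TZVP//B3LYP-D3(BJ)/def2-SVP in the gas phase. The step ends with a reaction energy of -102.7 kcal/mol in electronic energy between the minima at the two ends of the path at ωB97M-V/def2-TZVP//B3LYP-D3(BJ)/def2-SVP in the gas phase.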